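Read from the drawn structures, the diene `[CH2:1]=[CH:4]/[CH:9]=[CH:5]/F` carries a fluorine atom on C5, while its other terminus, C1, is an unsubstituted methylene end. In the partner `O=C1C=CC(=O)[C:3](Cl)=[CH:6]1` the reacting double bond C6-C3 lies within a six-membered ring between two carbonyl groups; C3 bears the chlorine atom and C6 a hydrogen. The labelled reaction is `F/[CH:5]=[CH:9]/[CH:4]=[CH2:1].O=C1C=CC(=O)[CH:6]=[C:3]1Cl>>O=C1C=CC(=O)[C@@H:6]2[CH2:1][CH:4]=[CH:9][C@H:5](F)[C@:3]12Cl`. Two bonds form: C1-C6 closes at the methylene end, and C5-C3 is the new bond that joins the fluorine-bearing carbon to the chlorine-bearing one. C4-C9 rises to a double bond, while C1-C4, C9-C5 and C6-C3 each drop to a single bond. At the saddle point the reacting atoms form a ring of six atoms, in the endo arrangement.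

The saddle point and the minima on both sides were optimised at B3LYP-D3(BJ)/def2-SVP; every other level enters as a single point on those structures. How high is the barrier, and by how much does its value differ among the levels applied to this one saddle point? The convention comes first: barriers are counted from the separated molecules; unless something else is named they are given in electronic energy, in the gas phase, at B3LYP-D3(BJ)/def2-SVP.

The shifts can be taken in the order of the level names. Within the geometry's own level, at B3LYP-D3(BJ)/def2-SVP, in electronic energy, the D3(BJ) dispersion term lowers the barrier, counted from the separated molecules, by 12.2 kcal/mol. With the other basis set, going from B3LYP-D3(BJ)/def2-SVP to B3LYP-D3(BJ)/6-31G(d)//B3LYP-D3(BJ)/def2-SVP, in electronic energy in the gas phase, moves the barrier, counted from the separated molecules, by 0.3 kcal/mol, which counts as about the same. As for the next level, going from B3LYP-D3(BJ)/def2-SVP to M06-2X/6-31G(d)//B3LYP-D3(BJ)/def2-SVP, in electronic energy in the gas phase, raises the barrier, counted from the separated molecules, by 2.8 kcal/mol. Two levels remain. In the calculation, going from B3LYP-D3(BJ)/def2-SVP to ωB97X-D/6-311+G(d,p)//B3LYP-D3(BJ)/def2-SVP, in electronic energy in the gas phase, raises the barrier, counted from the separated molecules, by 6.3 kcal/mol. Finally, going from B3LYP-D3(BJ)/def2-SVP to ωB97M-V/def2-TZVP//B3LYP-D3(BJ)/def2-SVP, in electronic energy in the gas phase, raises the barrier, counted from the separated molecules, by 7.3 kcal/mol.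

What, then, are the barriers themselves? For this saddle point, keeping the structures of the saddle point and of the minima on both sides as B3LYP-D3(BJ)/def2-SVP gave them, the barrier in electronic energy above the separated molecules in the gas phase is 7.1 kcal/mol at B3LYP-D3(BJ)/def2-SVP, 19.3 kcal/mol at B3LYP/def2-SVP, 6.8 kcal/mol at B3LYP-D3(BJ)/6-31G(d), 9.9 kcal/mol at M06-2X/6-31G(d), 14.4 kcal/mol at ωB97M-V/def2-TZVP and 13.3 kcal/mol at ωB97X-D/6-311+G(d,p).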